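Which groups sit on the reacting atoms of `C[C:2]#[N+:3][CH2-:4].COC(=O)[C:8]#[C:9]C(F)(F)F>>COC(=O)[C:8]1=[C:9](C(F)(F)F)[CH2:4][N:3]=[C:2]1C`?

The step drawn here, read from left to right, is a 1,3-dipolar cycloaddition of a nitrile ylide to an alkyne.

In the nitrile ylide `[CH2-:4][N+:3]#[C:2]C`, a methyl group sits on C2, and C4 is a methylene end with two hydrogens. N3 bears the formal positive charge and C4 the formal negative one. In the alkyne `COC(=O)[C:8]#[C:9]C(F)(F)F`, a methyl ester group sits on C8 and a trifluoromethyl group on C9, the two carbons of the triple bond.

Which bonds are new on the product side? Two bonds form. C2-C8 joins the methyl-bearing end of the ylide to the ester-bearing carbon of the alkyne, and C4-C9 joins the methylene end to the carbon that bears the trifluoromethyl group.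

What is left of the two triple bonds? C8-C9, a triple bond in the alkyne, is a double bond on the product side. The carbon-nitrogen triple bond of the ylide is a double bond there as well.

What is the product, then? The structure `COC(=O)C1=C(C(F)(F)F)CN=C1C` is a single neutral molecule. It holds a five-membered ring of four carbons and one nitrogen, and the formal charges of the ylide are gone.

Throughout this class two molecules become one; the two reaction energies told here are taken between the separate, relaxed molecules of the two sides, as the product side's energy less the reactant side's; energies, geometries and harmonic frequencies alike come from B3LYP-D3(BJ)/def2-SVP, gas phase; free energies are for ideal gases at 298.15 K, each species at 1 atm. The electronic reaction energy of this step, -103.5 kcal/mol, becomes -82.5 kcal/mol in free energy: the correction amounts to +21.0 kcal/mol. The entropy term alone comes to +17.3 kcal/mol: the product is one molecule where two moved and turned freely, and that motion is now vibration; the remaining +3.7 kcal/mol of the correction comes from zero-point energy and thermal enthalpy. Class aside, over 22,021 computed steps in which two molecules become one, none larger than 28 non-hydrogen atoms, the middle one of the corrections is +18.1 kcal/mol; four in five stay between +16.1 kcal/mol and +19.7 kcal/mol; without a class to go by, the estimate is the electronic reaction energy plus 18.1 kcal/mol, give or take 2.0 kcal/mol. That count is mostly of cycloadditions, though, and a whole class of any kind can lie outside its margin, often at about 15 kcal/mol. In this one class 296 steps are counted: median correction +19.5 kcal/mol, four fifths of them between +18.7 kcal/mol and +20.5 kcal/mol; the step told here stands over that range. On a further step of the class the estimate of the reaction energy in free energy is its electronic reaction energy plus 19.5 kcal/mol, give or take 1.0 kcal/mol (how far that range reaches from its median); neither margin says how accurate a reaction energy is at this level: each measures the spread of the correction. The coarser rule, worked on this step, gives -85.4 kcal/mol where the calculation has -82.5 kcal/mol: 2.9 kcal/mol apart, outside the coarser rule's margin of 2.0 kcal/mol. With the class's median instead, -103.5 kcal/mol plus 19.5 kcal/mol makes -84.0 kcal/mol, 1.5 kcal/mol away from the computed -82.5 kcal/mol, outside the class's margin of 1.0 kcal/mol; of the two the class's rule lands nearer.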